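`O=C/[CH:2]=[C:7](/[C:5](=O)O)[NH2:1]`

C5-C2 is the new bond and C5-C7 the bond that is lost in the reaction `O=C/[CH:2]=[C:7](/[C:5](=O)O)[NH2:1]>>O=C[CH:2]([C:5](=O)O)[C-:7]=[NH2+:1]`. What changes in this step is this: a carbon-carbon bond forms, a carbon-carbon bond breaks, a carbon-nitrogen single bond becomes a double bond and a carbon-carbon double bond becomes a single bond; the class of this step holds steps that start from one molecule, taken from a public data set and computed anew, that share one pattern of such changes with it. For the class it counts which bonds change and which of them share an atom, nothing else in the molecule; no member has more than 10 non-hydrogen atoms. The reactant is an acyclic molecule whose double bond joins the labelled carbons C7 and C2. C7 carries an amino group through N1 and a carboxyl group through its carbon C5; C2 carries one hydrogen and a formyl group. The formyl group and the carboxyl group therefore stand one on each carbon of the double bond. N1 bears two hydrogens and a single bond to C7, and no atom of the reactant has a formal charge. C5 is doubly bonded to one oxygen and singly bonded to a hydroxyl oxygen. C5 is attached to C7, and C7 is attached to C2, so the carboxyl group changes its carbon by one position along the chain. At the saddle point C2, C5 and C7 form a ring of three atoms, and N1 lies outside it. In the product C2 is a saturated carbon bearing hydrogen, the formyl group, the carboxyl group and C7. C7 has two neighbours, C2 and N1, no hydrogen and a formal negative charge, while N1, doubly bonded to C7, has a formal positive charge. B3LYP-D3(BJ)/def2-SVP for energies, geometries and harmonic frequencies alike, an ideal gas at 298.15 K and 1 atm; in this class one molecule passes through the saddle point, and barriers count from the minimum at the reactant end of the path. Three terms lead from the electronic barrier to the free energy of activation: zero-point energy, thermal enthalpy, and minus the temperature times the entropy, each as a change. This step has an electronic barrier of 75.1 kcal/mol; in free energy it stands at 73.5 kcal/mol: a correction of -1.6 kcal/mol. 110 of this class's steps give a median correction of -1.6 kcal/mol; their middle four fifths span -2.5 kcal/mol to -0.8 kcal/mol; the step told here lies inside that range. A margin of 0.9 kcal/mol around the electronic barrier less 1.6 kcal/mol took in at least four in five of these steps: keep it for a further step. Here: 73.5 kcal/mol with the median correction, 73.5 kcal/mol by the calculation: 0.0 kcal/mol apart, inside the margin.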